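We put the step on the board: `COC(OC)[C:8]1=[CH:2][CH2:6]N(C)[CH2:4]1>>COC(OC)[c:8]1[cH:2][cH:6]n(C)[cH:4]1.[H][H]`. The forecaster thought first of what the ring should become, a conjugated aromatic five-membered ring. It expected that gain to be the driving force of the step. The step drawn here, read from left to right, is a loss of dihydrogen from a five-membered ring (a 1,4-elimination across the ring).

Let us read the atoms before anything else. The ring holds C8, C2, C6, the nitrogen and C4. C8 and C2 share the double bond, and C8 carries the dimethoxymethyl group. The nitrogen carries a methyl group and stands between C6 and C4, the two saturated ring carbons. H6 is bonded to C6, and H4 is bonded to C4. H6-H4 forms, and H6-C6 and C4-H4 break. In the ring, C6-C2 and C8-C4 rise to double bonds, and C2-C8 drops to a single bond.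

The forecaster reasoned that two strong carbon-hydrogen bonds would have to break in one step, and it thought that this should make the climb costly. It expected the aromatic gain and the ring nitrogen to pull the barrier down from there. The forecaster pictured both carbon-hydrogen bonds clearly stretched at the transition state. The forecaster pictured the hydrogen-hydrogen bond there as still visibly longer than in free dihydrogen. The forecaster reasoned that bond breaking and bond making would be roughly balanced, so the transition state should stand centrally between the two ends.

Now we turn to the calculation and walk along the path. The path runs in one stage. The mode that carries the two hydrogens across has a single imaginary frequency of 1632i cm-1. Of the stretching of the three forming and breaking bonds in the imaginary mode, H6-H4 makes up 59%. Of the stretching of the three forming and breaking bonds in the imaginary mode, H6-C6 makes up 20%, and of the stretching of the three forming and breaking bonds in the imaginary mode, C4-H4 makes up 20%.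

How high is the climb? Barriers are counted from the reactant at its lowest located minimum; unless something else is named they are given in electronic energy, in the gas phase, at ωB97M-V/def2-TZVP//B3LYP-D3(BJ)/def2-SVP. We ask about the medium at the outset. Going from the gas phase to the SMD (solvation model based on density) continuum model of toluene at B3LYP-D3(BJ)/def2-SVP, in electronic energy, moves the barrier, counted from the reactant at its lowest located minimum, by 0.0 kcal/mol, which counts as about the same. Going from the gas phase to a conductor-like polarizable continuum model of acetonitrile at B3LYP-D3(BJ)/def2-SVP, in electronic energy, moves the barrier, counted from the reactant at its lowest located minimum, by 0.8 kcal/mol, which counts as about the same. Across the arrow, the calculation places a 4.9 kcal/mol reaction energy in electronic energy between the separate, relaxed molecules of the two sides at ωB97M-V/def2-TZVP//B3LYP-D3(BJ)/def2-SVP in the gas phase. Now the height itself. The barrier in electronic energy above the reactant at its lowest located minimum in the gas phase, always with the saddle point and the minima on both sides as optimised at B3LYP-D3(BJ)/def2-SVP, comes to 44.7 kcal/mol at B3LYP-D3(BJ)/def2-SVP, 48.9 kcal/mol at M06-2X/6-31G(d), 48.4 kcal/mol at ωB97X-D/6-311+G(d,p), 48.1 kcal/mol at ωB97X-D/def2-TZVP and 46.7 kcal/mol at ωB97M-V/def2-TZVP. The blind forecast of 44.0 kcal/mol for the barrier in electronic energy above the reactant at its lowest located minimum at ωB97M-V/def2-TZVP//B3LYP-D3(BJ)/def2-SVP in the gas phase came out 2.7 kcal/mol too low.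

Take the new bond between the two hydrogens. Away from the ring, the pair reaches H6-H4 measuring 0.76 Å at the product end of the path. Along the way the optimised structure has H6-H4 measuring 1.13 Å at the transition state. The forecast of 1.02 Å for H6-H4 came out 0.11 Å too short.

We go on to the two bonds that break. The path opens with C4-H4 measuring 1.12 Å at the reactant end of the path and H6-C6 measuring 1.12 Å. The optimised structure then shows C4-H4 measuring 1.49 Å at the transition state and H6-C6 measuring 1.50 Å. The forecast of 1.48 Å for H6-C6 came out 0.02 Å too short, which counts as a hit.

Bond orders come next, and charges. Charges are IAO charges and bond orders are Wiberg bond orders in the IAO basis, at B3LYP-D3(BJ)/def2-SVP. The three bonds of the reacting core carry an H6-H4 bond order of 0.39 at the transition state, an H6-C6 bond order of 0.48 and a C4-H4 bond order of 0.49. In the ring frame we find a C6-C2 bond order of 1.21, a C8-C4 bond order of 1.19 and a C2-C8 bond order of 1.63.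

We follow the charges one atom at a time, down one side of the ring and then the other. The calculation has a charge of 0.09 e on H6 at the reactant end of the path, then a charge of -0.03 e on H6 at the transition state. On the neighbouring ring carbon we read a charge of -0.13 e on C6 at the reactant end of the path, then a charge of -0.09 e on C6 at the transition state. The other hydrogen has a charge of 0.10 e on H4 at the reactant end of the path, then a charge of -0.02 e on H4 at the transition state. Its ring carbon has a charge of -0.13 e on C4 at the reactant end of the path, then a charge of -0.08 e on C4 at the transition state.

How do the two breaking bonds compare? Along the path H6-C6 and C4-H4 change together, and H6-C6 and C4-H4 are about equally far along at the transition state. How far has the whole step come? H6-H4 has made 39% of its change in bond order at the transition state, and H6-C6 has made 47% of its change in bond order. The three forming and breaking bonds have made 44% of their change in bond order on average. The blind forecast that the transition state would be central holds: this is a central transition state.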